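In `C[C:4]#[N+:3][O-:8].CCN(C)[C:1]#[N:6]>>CCN(C)[c:1]1[o:8][n:3][c:4](C)[n:6]1`, C4-N6 and O8-C1 are the bonds that have to be made, and C4-N3 and N6-C1 are the two triple bonds that cease to be triple. The step drawn here, read from left to right, is a 1,3-dipolar cycloaddition of a nitrile oxide to a nitrile.

What does each molecule bring? `C[C:4]#[N+:3][O-:8]` is the nitrile oxide, with three atoms in a row: C4, N3 and O8. C4 carries a methyl group and is triple-bonded to N3. N3 carries the formal positive charge and is also bonded to O8, which carries the formal negative charge and has no other neighbour.

`CCN(C)[C:1]#[N:6]` is the nitrile. Its C1 is triple-bonded to N6, a terminal atom. C1 also bears an amino nitrogen, and that nitrogen carries one methyl group and one ethyl group. None of the reacting atoms in either molecule bears a hydrogen.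

Which end goes to which end? C4, the carbon end of the nitrile oxide, bonds to N6, the nitrogen end of the nitrile. O8, the other end of the nitrile oxide, bonds to C1, the carbon that bears the amino nitrogen. N3 takes no new partner and remains between C4 and O8.

What shape do the reacting atoms take at the saddle point? There C4, N3, O8, C1 and N6 form a ring of five atoms.

What is new in the product? `CCN(C)[c:1]1[n:6][c:4](C)[n:3][o:8]1` holds a five-membered ring closed by the new bonds C4-N6 and O8-C1. C4 now has N3 and N6 as ring neighbours and bears the methyl group. C1 has O8 and N6 as ring neighbours and bears the amino nitrogen. The formal charges of the nitrile oxide are gone from the drawing.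

Gas phase, electronic energies, barriers from the separated molecules; the geometries come from B3LYP-D3(BJ)/def2-SVP. At M06-2X/def2-TZVP this step's barrier is 14.3 kcal/mol, at ωB97M-V/def2-TZVP 11.4 kcal/mol: a move by -2.9 kcal/mol. In its class, 56 steps computed alike, the same change comes to -2.9 kcal/mol in the median and to between -3.3 kcal/mol and -2.1 kcal/mol in eight of ten: this step lies inside that span. What to allow for on a next step of this class computed alike: 0.8 kcal/mol around the barrier at M06-2X/def2-TZVP with the class's median added, as in eight of ten or more of these steps. On this step itself 14.3 kcal/mol with the median added gives 11.4 kcal/mol, 0.0 kcal/mol from the 11.4 kcal/mol at ωB97M-V/def2-TZVP: within that allowance; without the median added the miss is 2.9 kcal/mol; this step is itself among the 56 steps counted.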